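The bonds to be made and broken are read from `CC(=O)O[C:4](=[CH2:9])[CH2:8][O:3][S@@:7](=O)C(C)(C)C>>CC(=O)O[C:4]([CH2:9][S:7](=O)(C(C)(C)C)=[O:3])=[CH2:8]`: C9-S7 forms and C8-O3 breaks. As drawn, from left to right, this step is a [2,3] rearrangement of an allyl sulfinate to an allyl sulfone. In the reactant, C4 carries an acetoxy group, is doubly bonded to C9 and singly bonded to C8. C8 holds O3, and O3 is bonded to S7, which also bears a tert-butyl group and a doubly bonded oxygen. To reach the product, C9-C4 drops to a single bond, C4-C8 rises to a double bond and O3-S7 rises to a double bond. The three-carbon unit therefore moves from O3 to sulfur, bonding through its other end. Does C8-O3 give way while C9-S7 is still open, or do the two bonds change in step? And where along the path does the saddle point lie?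

At the transition state, the reacting atoms C9, C4, C8, O3 and S7 form a ring of five atoms. The optimised structure has lengths of 2.53 Å for C9-S7 and 2.08 Å for C8-O3 at the transition state. For comparison, the path starts with C8-O3 measuring 1.42 Å at the reactant end of the path and finishes with C9-S7 measuring 1.86 Å at the product end of the path. Distances alone leave open how far each bond has come, and bond orders address that question. Here, the bond orders are of Wiberg's kind, in the IAO basis and the charges are IAO charges, at B3LYP-D3(BJ)/def2-SVP. C8-O3 stands at 63% of its change in bond order at the transition state, while C9-S7 stands at 31% of its change in bond order. As for the sequence, along the path C8-O3 changes before C9-S7. The three-carbon unit at the saddle point shows a C4-C8 bond order of 1.39 at the transition state and a C9-C4 bond order of 1.46. Where does electron density go as the carbon-oxygen bond opens? The calculation places O3 with a charge of -0.57 e at the reactant end of the path beside O3 with a charge of -0.75 e at the transition state, and S7 with a charge of 1.19 e at the reactant end of the path beside S7 with a charge of 1.38 e at the transition state. For the position of the saddle point, on average the two forming and breaking bonds stand at 47% of their change in bond order, and the two bonds show a synchronicity of 0.67 at the transition state. This is a central transition state. The path runs in one stage.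

How high is this saddle point, and where does the step end? The level is ωB97M-V/def2-TZVP//B3LYP-D3(BJ)/def2-SVP in the gas phase, the energies are given in enthalpy and a barrier is counted from the minimum at the reactant end of the path, unless something else is named. The calculation gives a 36.5 kcal/mol barrier at ωB97M-V/def2-TZVP//B3LYP-D3(BJ)/def2-SVP in the gas phase, in enthalpy, above the minimum at the reactant end of the path. The complete step comes out with a -8.7 kcal/mol reaction energy at ωB97M-V/def2-TZVP//B3LYP-D3(BJ)/def2-SVP in the gas phase, in enthalpy, between the minima at the two ends of the path.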